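For the reaction `Fc1ccccc1[C:5](=[O:4])/[CH:2]=[CH:9]\[O:3][SiH3:6]>>Fc1ccccc1/[C:5]([O:4][SiH3:6])=[CH:2]/[CH:9]=[O:3]`, which bonds change, how high is the barrier, and what does a next step of its class call for when the barrier is computed at two levels of theory?

The bond O4-Si6 has to be made and the bond O3-Si6 has to be broken. The step drawn here, read from left to right, is a 1,5-shift of a silyl group between the two oxygens of a silyl enol ether of a 1,3-dicarbonyl compound.

In the reactant, C5 is a ketone carbon: it carries the carbonyl oxygen O4, a benzene ring with fluorine ortho to C5, and C2. C2 and C9 each bear one hydrogen and are joined by a double bond, with C5 and O3 cis across it. O3 links C9 to Si6, and Si6 bears three hydrogens.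

In the product, Si6 stands on O4. O4-C5 drops to a single bond, C5-C2 rises to a double bond, C2-C9 drops to a single bond, and C9-O3 rises to a double bond. C9 is now an aldehyde carbon. C5 now bears the silyl ether oxygen O4 and the fluorinated ring, with O4 and C9 cis across the new double bond.

Electronic energies in the gas phase, barriers from the reactant at its lowest located minimum; both levels on geometries from B3LYP-D3(BJ)/def2-SVP. 5.3 kcal/mol at B3LYP-D3(BJ)/def2-SVP, 5.6 kcal/mol at B3LYP-D3(BJ)/def2-TZVP: this step's barrier moves by +0.3 kcal/mol between the two. The class's own record, 151 steps computed alike: a median move of +0.4 kcal/mol, eight of ten from +0.1 kcal/mol to +1.3 kcal/mol: this step lies inside that span. A small median move, +0.4 kcal/mol: the allowance is what to mind; for a next step computed alike expect the barrier at B3LYP-D3(BJ)/def2-TZVP within 0.9 kcal/mol of its barrier at B3LYP-D3(BJ)/def2-SVP plus the class's median: eight of ten or more of the counted steps lay inside. With nothing added this step's barriers at B3LYP-D3(BJ)/def2-SVP and at B3LYP-D3(BJ)/def2-TZVP lie 0.3 kcal/mol apart; once the median is added the distance is 0.1 kcal/mol (the sum: 5.7 kcal/mol): within the allowance. This step does not belong to the 151 steps counted.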